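`FC(F)(F)/[C:1](=[CH:8]/[C:3](c1ccccc1)=[O:5])[O:9][SiH3:2]`

The bonds to be made and broken, O5-Si2 and O9-Si2, belong to this reaction: `FC(F)(F)/[C:1](=[CH:8]/[C:3](c1ccccc1)=[O:5])[O:9][SiH3:2]>>FC(F)(F)[C:1](/[CH:8]=[C:3](/c1ccccc1)[O:5][SiH3:2])=[O:9]`. The step drawn here, read from left to right, is a 1,5-shift of a silyl group between the two oxygens of a silyl enol ether of a 1,3-dicarbonyl compound.

What is the reactant? It holds a chain of three carbons, C1, C8 and C3, with an oxygen on each end carbon. C1 bears the trifluoromethyl group and O9, and O9 carries the silicon atom Si2, which has three hydrogen atoms besides. C1 is joined to C8 by a double bond. C8 bears one hydrogen atom and is joined by a single bond to C3. C3 bears the phenyl group and is doubly bonded to O5, a carbonyl oxygen with no silyl group on it.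

Where do the two ends of the chain stand as drawn? Across the C1-C8 double bond, O9 and C3 lie on the same side.

What happens at silicon? Si2 passes from O9 to O5: O9-Si2 breaks and O5-Si2 forms. Si2 keeps its three hydrogen atoms.

What happens along the chain in the same step? C1-O9 rises to a double bond, and C8-C1 drops to a single bond. C3-C8 rises to a double bond, and O5-C3 drops to a single bond.

What is new in the product? The carbonyl group now stands on C1, the carbon with the trifluoromethyl group, and the silyl group on O5, at the carbon with the phenyl group. Across the new C3-C8 double bond, O5 and C1 lie on the same side.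

Barriers from the reactant at its lowest located minimum, in electronic energy, in the gas phase, on geometries optimised at B3LYP-D3(BJ)/def2-SVP. +0.3 kcal/mol: by so much this step's barrier moves from B3LYP-D3(BJ)/def2-SVP, 6.0 kcal/mol, to B3LYP-D3(BJ)/def2-TZVP, 6.3 kcal/mol. In its class, 100 steps computed alike, the same change comes to +0.7 kcal/mol in the median and to between +0.2 kcal/mol and +1.4 kcal/mol in eight of ten: this step lies inside that span. The barrier at B3LYP-D3(BJ)/def2-SVP with the class's median added came within 0.7 kcal/mol of the barrier at B3LYP-D3(BJ)/def2-TZVP in eight of ten or more of these steps: allow for as much on a next step of the class. For this step the sum is 6.7 kcal/mol and the barrier at B3LYP-D3(BJ)/def2-TZVP 6.3 kcal/mol: 0.4 kcal/mol apart, within the allowance; with nothing added the two barriers lie 0.3 kcal/mol apart; this step is itself among the 100 steps counted.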